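`O=[C:8]([CH:1]=[N+:5]=[N-:6])[CH2:4]COC(F)(F)F`

Let us start with what sits around the reacting atoms. C1 carries one hydrogen and the diazo group, N5 and N6. Its neighbour C8 is the carbonyl carbon, and C8 also holds C4, a methylene carbon. C4 is bonded to another methylene carbon. That carbon bears an oxygen, and the oxygen carries the trifluoromethyl group. We write the whole step on the board as `O=[C:8]([CH:1]=[N+:5]=[N-:6])[CH2:4]COC(F)(F)F>>[N:6]#[N:5].O=[C:8]=[CH:1][CH2:4]COC(F)(F)F`.

The step drawn here, read from left to right, is a Wolff rearrangement.

Now we read the two sides against each other. C1-N5 breaks, and N5 and N6 leave as dinitrogen. C4-C8 breaks and C4-C1 forms, so the methylene carbon C4 ends up on C1. C8-C1 rises to a double bond, N5-N6 rises to a triple bond, and the oxygen stays on C8.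

Our structures come from B3LYP-D3(BJ)/def2-SVP in the gas phase: the saddle point and the minima on both sides are optimised there. We then have B3LYP/6-31G(d) and ωB97X-D/def2-SVP as single points on those geometries. That leaves two open questions for us. How high is the barrier to this step at each level? And how far does the number differ from one level to the next?

For everything that comes now, energies are given in electronic energy at B3LYP-D3(BJ)/def2-SVP in the gas phase, unless something else is named, and a barrier is counted from the reactant at its lowest located minimum.

We begin with the differences, starting from the level of the geometries. Set against B3LYP-D3(BJ)/def2-SVP, B3LYP/6-31G(d)//B3LYP-D3(BJ)/def2-SVP lowers the barrier, counted from the reactant at its lowest located minimum, by 3.1 kcal/mol, both in electronic energy in the gas phase. We turn to the other single point, where set against B3LYP-D3(BJ)/def2-SVP, ωB97X-D/def2-SVP//B3LYP-D3(BJ)/def2-SVP moves the barrier, counted from the reactant at its lowest located minimum, by 0.9 kcal/mol, which counts as about the same, both in electronic energy in the gas phase.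

What, then, are the barriers themselves? Keeping the structures of the saddle point and of the minima on both sides as B3LYP-D3(BJ)/def2-SVP gave them, the barrier in electronic energy above the reactant at its lowest located minimum in the gas phase is 44.9 kcal/mol at B3LYP-D3(BJ)/def2-SVP, 41.9 kcal/mol at B3LYP/6-31G(d) and 45.8 kcal/mol at ωB97X-D/def2-SVP.

Let us finish the board with the two ends of the step, dinitrogen and the chain product apart from each other. In the column of the geometries' own level we write a reaction energy in electronic energy between the separate, relaxed molecules of the two sides at B3LYP-D3(BJ)/def2-SVP in the gas phase that comes to -22.1 kcal/mol. Next to it goes a reaction energy in electronic energy between the separate, relaxed molecules of the two sides at B3LYP/6-31G(d)//B3LYP-D3(BJ)/def2-SVP in the gas phase that comes to -26.1 kcal/mol. The third entry is a reaction energy in electronic energy between the separate, relaxed molecules of the two sides at ωB97X-D/def2-SVP//B3LYP-D3(BJ)/def2-SVP in the gas phase that comes to -24.6 kcal/mol. Outside that comparison, ωB97M-V/def2-TZVP, which benchmarks usually find more accurate, gives this step a barrier of 34.7 kcal/mol and a reaction energy of -33.5 kcal/mol on the same geometries.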